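`CC(C)(C)[C:9]#[CH:5].Br[B:8](Br)[Br:4]`

C9-B8 and C5-Br4 have to be made and B8-Br4 has to be broken in the reaction `CC(C)(C)[C:9]#[CH:5].Br[B:8](Br)[Br:4]>>CC(C)(C)/[C:9](=[CH:5]/[Br:4])[B:8](Br)Br`. As drawn, from left to right, this step is a haloboration of an alkyne, boron and the halogen adding to one side over four centres. The partner on the left is a terminal alkyne, and its reacting atoms are the two carbons of the triple bond C9-C5. C5 is the chain end and bears one hydrogen, whereas C9 bears a tert-butyl group, a quaternary carbon with three methyl groups. The other partner is boron tribromide, a neutral molecule in which B8 has three neighbours, all of them bromine atoms joined by single bonds. Br4 is one of those three, the one that the labels mark as reacting. B8 has no bond to carbon in this molecule, and C5 has no bond to bromine in the alkyne. The product is a one-to-one adduct that holds every atom of both molecules. The C9-C5 triple bond has become a double bond; C9 now bears the tert-butyl group and B8, which carries the two other bromine atoms, and C5 now bears Br4 and the hydrogen. In this class two molecules meet at the saddle point; level, geometries and harmonic frequencies: B3LYP-D3(BJ)/def2-SVP; ideal gases, 298.15 K, 1 atm each; barriers count from the separated molecules. To the electronic barrier are added the changes in zero-point energy and thermal enthalpy and the entropy term, which is minus the temperature times the change in entropy. The electronic barrier of this step, 10.2 kcal/mol, becomes 22.8 kcal/mol in free energy: the correction amounts to +12.6 kcal/mol. At the saddle point the two partners travel and tumble as one body; the free motion that is lost shows in the entropy term, +12.3 kcal/mol by itself. Counted over 59 of the class's steps, the correction has a median of +12.3 kcal/mol; the middle four fifths reach from +10.4 kcal/mol to +13.9 kcal/mol; the step told here lies inside that range. Adding 12.3 kcal/mol to the electronic barrier of each of these steps gave the one in free energy to within 1.9 kcal/mol in at least four cases in five: the margin to keep. 10.2 kcal/mol plus 12.3 kcal/mol makes 22.5 kcal/mol; computed: 22.8 kcal/mol; the gap, 0.3 kcal/mol, lies inside the margin.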